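Take `O=[S@@:3](Cc1ccccc1)[O:4][CH2:5][CH:2]=[CH2:9]>>O=[S@:3](Cc1ccccc1)([CH2:9][CH:2]=[CH2:5])=[O:4]`: which bonds have to be made and broken? You have to make C9-S3 and break C5-O4. The step drawn here, read from left to right, is a [2,3] rearrangement of an allyl sulfinate to an allyl sulfone. What stands on the left? A sulfinate: S3 carries one doubly bonded oxygen, a methylene bearing a phenyl ring, and O4, which is singly bonded to S3 and also bonded to C5. What sits at the other end of that oxygen? C5 is a methylene bonded to C2, and C2 is double bonded to the terminal methylene C9. And on the right? A sulfone, in which S3 bears two doubly bonded oxygens and the methylene C9. What else changes in the drawing? O4-S3 rises to a double bond, C2-C5 rises to a double bond, and C9-C2 drops to a single bond. C5 ends up as the terminal methylene of the new alkene. Where are the reacting atoms at the saddle point? There, S3, O4, C5, C2 and C9 form a ring of five atoms. Every barrier here is an electronic energy at B3LYP-D3(BJ)/def2-SVP; the zero of every barrier is the reactant at its lowest located minimum; the geometries are those optimised in the gas phase, and a solvent model enters by single-point energies on them. For this step a barrier of 34.2 kcal/mol in the gas phase stands beside one of 32.5 kcal/mol in a conductor-like polarizable continuum model of toluene: a change of -1.7 kcal/mol. In the class as counted, 96 steps, the barrier shifts by a median of -1.7 kcal/mol, in eight of ten steps by -2.4 kcal/mol to -1.4 kcal/mol; this step is one of the counted; it lies within that span. With a further step of the class in view, take 1.7 kcal/mol off the value in the gas phase, and the result estimates that step's barrier in the conductor-like model of toluene; the margin that goes with the estimate is 0.7 kcal/mol, the farthest that the span runs from its median; that margin is on the change of medium alone. For the step at hand, 34.2 kcal/mol less 1.7 kcal/mol gives 32.5 kcal/mol, the very value computed in the conductor-like model of toluene, to the tenth; without the 1.7 kcal/mol of the rule the gap is 1.7 kcal/mol.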